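Start with me at the reactant end of the path, where no bond has started to change and you have two molecules that share no bond. Write the reaction down as drawn: `C[C:4](=[O:10])[CH:6]=[C:7]=[O:1].CS[C:3]#[CH:2]>>CS[c:3]1[c:7](=[O:1])[cH:6][c:4](C)[o:10][cH:2]1`. As drawn, from left to right, this step is a [4+2] cycloaddition of an alpha-oxoketene with an alkyne to a 4H-pyran-4-one.

What do you have on the left? Take the first molecule, `C[C:4](=[O:10])[CH:6]=[C:7]=[O:1]`. Its chain runs from a methyl group to C4, which carries O10 as a carbonyl oxygen, then to C6, which bears one hydrogen, and then to C7, which is doubly bonded to both C6 and O1. That is the alpha-oxoketene. Now take the second molecule, `CS[C:3]#[CH:2]`. This is the alkyne: C3 and C2 share a triple bond, C2 carries one hydrogen, and C3 carries a sulfur atom with a methyl group on it.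

What has to happen to reach `CS[c:3]1[c:7](=[O:1])[cH:6][c:4](C)[o:10][cH:2]1`? Two new bonds form. O10-C2 forms between the carbonyl oxygen of the alpha-oxoketene and the hydrogen-bearing end of the alkyne. C7-C3 forms between the ketene carbon at the end of the chain and the sulfur-bearing end of the alkyne. Walk round the product and you meet O10, C2, C3, C7, C6 and C4: a ring of six atoms.

And the bonds already there? None of them breaks. O10-C4, a double bond on the left, drops to a single bond. C6-C7 drops to a single bond as well. C4-C6 rises to a double bond. C2-C3 begins as a triple bond and ends as a double bond in the ring.

What stands on the reacting atoms? C4 bears its methyl group and C6 its hydrogen. C2 bears its hydrogen, and C3 bears the sulfur with its methyl group. C7 bears O1, drawn as a carbonyl oxygen on both sides of the arrow. In the product, O10 stands between C4 and C2, and C7 stands between C6 and C3.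

You have both ends of the path now. Where between them does the saddle point stand?

How far a bond has come means the share that it has made of its change in Wiberg bond order between the path's two ends; energies are electronic, at B3LYP-D3(BJ)/def2-SVP, in the gas phase, counted from the complex of the two partners. 20.4 kcal/mol up to the saddle point, -58.1 kcal/mol from end to end of the path. The saddle point has O10-C2 at 2.14 Å (bond order 0.21) and C7-C3 at 2.28 Å (bond order 0.23). At the saddle point the two forming bonds have come 20% of their way on the mean; its class, 102 steps computed alike, has a median of 24%, with eight of ten from 15% to 27%: this step lies inside that span. Of these steps the half with a reaction energy of -58.8 kcal/mol or under has its saddle points at a median of 21%, the other half at 26%: in this class the bonds have come less far at the saddle points of the more downhill steps; this step is of the less downhill half. Three classes computed alike, in the order of their median reaction energies, each with that median and with the median of how far the bonds have come at its saddle points: this step's own class, 102 steps: -58.8 kcal/mol, 24%; 167 steps of the kind a loss of carbon dioxide from a beta-lactone ([2+2] cycloreversion to an alkene): -14.9 kcal/mol, 59%; 528 steps of the kind a [1,5]-sigmatropic hydrogen shift: -3.2 kcal/mol, 49%. In 0 of every 100 steps of this step's class the bond that stands in O10-C2's place is further along at the saddle point than the one in C7-C3's, in 81 the other way round; in 19 the two are level or no call can be made; in this step the two are level. On a next step of this step's class allow for 9 points to either side of the class's median: eight of ten or more of its steps lie within that; less far the more downhill that next step is.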